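Notes to self, beginning with what sits where in `O=[C:5]1[C@H:3]2[CH:10]=[CH:9][C@@:8](C(F)(F)F)([O:6]1)[C:11](C(F)(F)F)=[CH:7]2>>O=[C:5]=[O:6].FC(F)(F)[c:8]1[cH:9][cH:10][cH:3][cH:7][c:11]1C(F)(F)F`: a trifluoromethyl group on C8, another on the neighbouring C11, one hydrogen on C3, one hydrogen on C7, the lactone carbonyl carbon C5 on C3, and the lactone ring oxygen O6 on C8.

As drawn, from left to right, this step is a retro-Diels-Alder loss of carbon dioxide from the bicyclic adduct of a 2-pyrone and an alkyne.

The reactant is a bicycle with two bridgeheads, C3 and C8, and each of them holds four single bonds. Three two-atom bridges join these bridgeheads. One is C10 and C9, doubly bonded to each other, with a hydrogen on each. Another is C7 and C11, also doubly bonded to each other. The third is the lactone bridge, C5 and O6, where C5 also carries a doubly bonded oxygen that has no label. Leave out the lactone bridge and six carbons remain in one ring: C3, C10, C9, C8, C11 and C7. Both bridgeheads are drawn as stereocentres.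

Two bonds break: C3-C5 and C8-O6. These are the two bonds that tie the lactone bridge to the bridgeheads, and no bond forms between atoms that were apart. C5 and O6 leave as carbon dioxide, and O6-C5 rises to a double bond, so C5 ends up with two double bonds to oxygen. The six-carbon ring stays and becomes a benzene ring with no stereocentre. C3-C10, C3-C7, C9-C8 and C8-C11 gain double-bond character, while C10-C9 and C7-C11, drawn double in the reactant, become bonds of the benzene ring. The two trifluoromethyl groups stand on neighbouring ring carbons, C8 and C11.

In this class one molecule passes through the saddle point; level, geometries and harmonic frequencies: B3LYP-D3(BJ)/def2-SVP; an ideal gas, 298.15 K, 1 atm; barriers count from the reactant at its lowest located minimum. From electronic to Gibbs free energy a barrier adds three changes: zero-point energy, thermal enthalpy, and entropy times minus the temperature. This reaction's barrier: 15.8 kcal/mol in electronic energy, 14.1 kcal/mol in free energy; the correction is -1.7 kcal/mol. By itself the entropy term is -0.2 kcal/mol: on one molecule's way to the saddle point, translation and nearly all rotation stay as they were. In the 163 reactions counted for this class the median correction is -1.9 kcal/mol, four in five from -2.2 kcal/mol to -1.5 kcal/mol; here it lies inside that range. A margin of 0.4 kcal/mol around the electronic barrier less 1.9 kcal/mol took in at least four in five of these reactions: keep it for a further reaction. What the median correction gives here, 13.9 kcal/mol, misses the computed 14.1 kcal/mol by 0.2 kcal/mol: inside the margin.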